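The forecaster could see the structures and the list of bonds that change. It could see no number from the calculation. I start where it started.

The step as drawn: `C[C:8](=O)[O:7]/[C:5](C)=[C:9](/[N+](=O)[O-])[C:3](C(F)(F)F)=[O:2]>>C[C:8](=O)[O:2]/[C:3](C(F)(F)F)=[C:9](/[N+](=O)[O-])[C:5](C)=[O:7]`.

The step drawn here, read from left to right, is a 1,5-shift of an acyl group between the two oxygens of an enol ester of a 1,3-dicarbonyl compound.

I read the atoms off. In the reactant, C8 is the acetyl carbon, and it sits on O7. O7 sits on C5, which carries a methyl group. C5 is double-bonded to C9, and C9 bears the nitro group. C9 is also joined to C3. C3 carries the trifluoromethyl group and the carbonyl oxygen O2. In the product, C8 sits on O2. So O2-C8 forms and O7-C8 breaks. C3-C9 rises to a double bond, and C5-O7 rises to a double bond. O2-C3 drops to a single bond, and C9-C5 drops to a single bond. O7 ends up as the carbonyl oxygen of a methyl ketone.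

Now the reasoning from those structures. The forecaster pictured a concerted transfer of C8, with two long partial bonds. It reasoned that the nitro group on C9 would pull electron density out of the central carbon. It thought the whole unit from O7 to O2 would then behave like a delocalized system. That should make it cheap to shift charge from one oxygen to the other, and it should keep the barrier in check. The forecaster judged C3 a poor carbonyl carbon because of the trifluoromethyl group. It concluded that the product should be the more stable end of the step. From that one would expect an early transition state. It guessed a figure for the barrier and a length for each of the two bonds.

I turn to the calculation. Barriers are counted from the minimum at the reactant end of the path; unless something else is named they are given in electronic energy, in the gas phase, at ωB97M-V/def2-TZVP//B3LYP-D3(BJ)/def2-SVP.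

How high is the climb? The calculation gives a barrier in electronic energy above the minimum at the reactant end of the path at ωB97M-V/def2-TZVP//B3LYP-D3(BJ)/def2-SVP in the gas phase that comes to 14.6 kcal/mol. The blind forecast of 22.0 kcal/mol for the barrier in electronic energy above the minimum at the reactant end of the path at ωB97M-V/def2-TZVP//B3LYP-D3(BJ)/def2-SVP in the gas phase came out 7.4 kcal/mol too high.

Next, the bond that breaks. I start from O7-C8 measuring 1.39 Å at the reactant end of the path. Then comes O7-C8 measuring 1.83 Å at the transition state. The forecast of 1.75 Å for O7-C8 came out 0.08 Å too short, which counts as a hit.

Now the new bond. I note O2-C8 measuring 1.41 Å at the product end of the path. In the optimised saddle structure I find O2-C8 measuring 1.79 Å at the transition state. The forecast of 1.95 Å for O2-C8 came out 0.16 Å too long. O7-C8 at the transition state, 1.83 Å, is longer than O2-C8, 1.79 Å.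

The saddle point carries a single imaginary frequency of 320i cm-1. Of the stretching of the two forming and breaking bonds in the imaginary mode, O7-C8 makes up 52%.

Now I want bond orders. By bond order is meant the Wiberg bond order in the IAO basis, by charge the IAO charge, at B3LYP-D3(BJ)/def2-SVP.

Around C8 I find an O2-C8 bond order of 0.41 at the transition state and an O7-C8 bond order of 0.39. Along the chain there is a C3-C9 bond order of 1.34 beside an O2-C3 bond order of 1.47. The remaining two bonds show a C5-O7 bond order of 1.50 and a C9-C5 bond order of 1.22.

How far has each bond come? O2-C8 has made 45% of its change in bond order. O7-C8 has made 60% of its change in bond order. At the transition state, O7-C8 is further along than O2-C8. On average the two forming and breaking bonds stand at 52% of their change in bond order at the transition state. The pair shows a synchronicity of 0.85 at the transition state. The blind forecast that the transition state would be early does not hold: this is a central transition state.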